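`[cH:9]1[c:2]([NH2:6])[nH:4][nH:7]1`

The bonds change within a ring of four atoms: C9, C2, N4 and N7. In the reactant `[cH:9]1[c:2]([NH2:6])[nH:4][nH:7]1` these four atoms are the ring itself, each joined to two neighbours, and C2 carries in addition the amino nitrogen N6 outside the ring. N4 and N7 each bear one hydrogen, and so does C9.

What does the product look like? It is the open chain `[CH:9](/[C-:2]=[NH2+:6])=[NH+:7]/[NH-:4]`. The whole change reads `[cH:9]1[c:2]([NH2:6])[nH:4][nH:7]1>>[CH:9](/[C-:2]=[NH2+:6])=[NH+:7]/[NH-:4]`. Going through the chain, N6 is joined to C2, C2 to C9, C9 to N7 and N7 to N4. N4 and C2 are no longer neighbours, so N4-C2 breaks, and that is the one link of the ring that is given up. As drawn, the chain carries formal charges: negative on C2 and N4, positive on N6 and N7. The link from C2 to the amino nitrogen, drawn single in the ring, is drawn double in the chain.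

Three questions are open. How long is N4-C2 at each place along the way, and what remains of it? Where on the path does the transition state lie? How high is the barrier?

Two conventions come in ahead of the numbers. For the bonds, by bond order is meant the Wiberg bond order in the IAO basis. For the energies, what follows is electronic energy at B3LYP-D3(BJ)/def2-SVP in the gas phase wherever nothing else is named, with each barrier counted from the minimum at the reactant end of the path.

Where do the atoms stand at the reactant end of the stretch? The thing to look at is the distance between N4 and C2 across their ring edge. In the calculation, at 1% of the stretch of the path in which the bonds change the electronic energy at B3LYP-D3(BJ)/def2-SVP in the gas phase is 4.5 kcal/mol above the minimum at the reactant end of the path, with N4-C2 at 1.51 Å (bond order 0.97).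

At which place has this bond gone through the middle of its change? Along the computed path, N4-C2 is half changed at 42% of the stretch of the path in which the bonds change.

Where is the top? The four reacting atoms are again the place to look at, and the transition state lies at 55% of that stretch. On the character of this saddle point, judged by how far the bond changes have come, the transition state is late. As for the shape of the profile, the path has a single stage.

What does the molecule look like beyond the top, on the way to the open chain? Again the eye goes to the gap between N4 and C2 and to what bond order is left across it. The calculation finds that at 75% of the stretch of the path in which the bonds change the electronic energy at B3LYP-D3(BJ)/def2-SVP in the gas phase is 31.4 kcal/mol above the minimum at the reactant end of the path, with N4-C2 at 2.53 Å (bond order 0.22).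

How high, then, is the climb from the ring to the saddle point? The path's own answer is a barrier in electronic energy above the minimum at the reactant end of the path at B3LYP-D3(BJ)/def2-SVP in the gas phase that comes to 35.1 kcal/mol. On the same geometries, the second level of theory yields a barrier in electronic energy above the minimum at the reactant end of the path at ωB97M-V/def2-TZVP//B3LYP-D3(BJ)/def2-SVP in the gas phase that comes to 41.6 kcal/mol.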